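Drawn with its labels, the step is `C1CC1[N+:9](=[CH2:1])[O-:5].CCCC[C:3]#[CH:7]>>CCCC[C:3]1=[CH:7][O:5][N:9](C2CC2)[CH2:1]1`. The nitrogen N9 carries a cyclopropyl group, the oxygen O5 and the methylene end C1, and it bears the formal positive charge against the formal negative charge on O5. On the other partner, C7 is the terminal alkyne carbon with its hydrogen, and C3 carries the butyl chain. The step drawn here, read from left to right, is a 1,3-dipolar cycloaddition of a nitrone to an alkyne. C1-C3 and O5-C7 are the new bonds, C1-N9 drops to a single bond, C3-C7 drops to a double bond, and the product holds a five-membered ring.

The forecaster reasoned that neither the butyl chain nor the cyclopropyl group would activate the partners strongly. It reasoned that the alkyne pi bond was unpolarised, and that the nitrone was a stabilised dipole. A barrier typical of a nitrone adding to an unactivated alkyne should then appear, counted from the separated molecules in electronic energy. The forecaster expected a clear release of energy on the way to the product, since one alkyne pi bond and one nitrone pi bond would give way to two sigma bonds.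

From here on, unless the sentence names something else, read every energy as electronic energy at ωB97M-V/def2-TZVP on geometries from B3LYP-D3(BJ)/def2-SVP in the gas phase and every barrier as measured from the separated molecules. The climb to the saddle point comes out as a 16.0 kcal/mol barrier at ωB97M-V/def2-TZVP//B3LYP-D3(BJ)/def2-SVP in the gas phase, in electronic energy, above the separated molecules. The blind forecast of 15.0 kcal/mol for the barrier in electronic energy above the separated molecules at ωB97M-V/def2-TZVP//B3LYP-D3(BJ)/def2-SVP in the gas phase was 1.0 kcal/mol too low, which counts as a hit. Zero-point energy makes this a 17.0 kcal/mol barrier at ωB97M-V/def2-TZVP//B3LYP-D3(BJ)/def2-SVP in the gas phase, in electronic energy with zero-point energy, above the separated molecules. The enthalpy of activation is the heat content of the saddle point minus that of the reactants, with zero-point and thermal energy included on both sides. On the enthalpy scale the climb comes to a 16.6 kcal/mol barrier at ωB97M-V/def2-TZVP//B3LYP-D3(BJ)/def2-SVP in the gas phase, in enthalpy, above the separated molecules. At B3LYP-D3(BJ)/def2-SVP in the gas phase, enthalpy in place of electronic energy moves the barrier, counted from the separated molecules, by 0.6 kcal/mol: the two values count as about the same. Free energy brings a new figure, a 29.1 kcal/mol barrier at ωB97M-V/def2-TZVP//B3LYP-D3(BJ)/def2-SVP in the gas phase, in free energy (harmonic, 1 atm), above the separated molecules. At B3LYP-D3(BJ)/def2-SVP in the gas phase, free energy (harmonic, 1 atm) in place of electronic energy raises the barrier, counted from the separated molecules, by 13.1 kcal/mol. With low modes after Grimme the figure becomes a 30.3 kcal/mol barrier at ωB97M-V/def2-TZVP//B3LYP-D3(BJ)/def2-SVP in the gas phase, in free energy (low modes after Grimme, 1 atm), above the separated molecules. Changing only the standard state yields a 27.2 kcal/mol barrier at ωB97M-V/def2-TZVP//B3LYP-D3(BJ)/def2-SVP in the gas phase, in free energy (harmonic, 1 M), above the separated molecules. With both changes the calculation arrives at a 28.4 kcal/mol barrier at ωB97M-V/def2-TZVP//B3LYP-D3(BJ)/def2-SVP in the gas phase, in free energy (low modes after Grimme, 1 M), above the separated molecules.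

From where is the barrier counted? The separated molecules are one zero, and the complex of the two partners is the other. From the complex the climb comes out as a 20.7 kcal/mol barrier at ωB97M-V/def2-TZVP//B3LYP-D3(BJ)/def2-SVP in the gas phase, in electronic energy, above the complex of the two partners. Counted from the complex of the two partners the barrier in electronic energy at B3LYP-D3(BJ)/def2-SVP in the gas phase is 6.6 kcal/mol higher than counted from the separated molecules. One caution: in a basis of this size each partner borrows the other's basis functions once the two are close, which lowers the complex and the transition state by a few kcal/mol against the separated molecules (basis-set superposition). The free energy from that zero is a 25.7 kcal/mol barrier at ωB97M-V/def2-TZVP//B3LYP-D3(BJ)/def2-SVP in the gas phase, in free energy (harmonic, 1 atm), above the complex of the two partners. Low modes after Grimme give a 23.6 kcal/mol barrier at ωB97M-V/def2-TZVP//B3LYP-D3(BJ)/def2-SVP in the gas phase, in free energy (low modes after Grimme, 1 atm), above the complex of the two partners.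

The path ends with a -38.0 kcal/mol reaction energy at B3LYP-D3(BJ)/def2-SVP in the gas phase, in electronic energy, between the minima at the two ends of the path. Its second value is a -40.1 kcal/mol reaction energy at ωB97M-V/def2-TZVP//B3LYP-D3(BJ)/def2-SVP in the gas phase, in electronic energy, between the minima at the two ends of the path. The separate molecules give a -48.8 kcal/mol reaction energy at ωB97M-V/def2-TZVP//B3LYP-D3(BJ)/def2-SVP in the gas phase, in electronic energy, between the separate, relaxed molecules of the two sides. On the energy released, the blind forecast of -40.0 kcal/mol for the reaction energy in electronic energy between the separate, relaxed molecules of the two sides at ωB97M-V/def2-TZVP//B3LYP-D3(BJ)/def2-SVP in the gas phase was 8.8 kcal/mol too high.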